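`N#Cc1cccc([CH2:8]/[CH:11]=[CH:10]\[CH:2]=[CH:5]/[CH:3]=[CH2:1])c1>>N#Cc1cccc(/[CH:8]=[CH:11]/[CH:10]=[CH:2]\[CH:5]=[CH:3]/[CH3:1])c1`

`C1CC([CH2:8]/[CH:11]=[CH:10]\[CH:2]=[CH:5]/[CH:3]=[CH2:1])C1>>C1CC(/[CH:8]=[CH:11]/[CH:10]=[CH:2]\[CH:5]=[CH:3]/[CH3:1])C1`

The two reactions drawn here belong to one class: read from left to right, each is a [1,7]-sigmatropic hydrogen shift.

What stays the same in both reactions is the carbon chain and the bonds that change along it. The 3-cyanophenyl member and the cyclobutyl member each start from an open chain of seven carbons, running C8, C11, C10, C2, C5, C3, C1. C8 is a saturated carbon that carries H8, a second hydrogen and the varied group. C11-C10, C2-C5 and C3-C1 are drawn as double bonds, and C1 is a methylene end. Each reactant is thus a heptatriene with a substituent on its saturated end carbon. H8 passes from C8 to C1 at the opposite end of the chain: the H8-C1 bond forms and the H8-C8 bond breaks. C11-C10, C2-C5 and C3-C1 each drop to a single bond, while C8-C11, C10-C2 and C5-C3 each rise to a double bond.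

The one group that differs stands on C8, the atom that gives up H8. In the 3-cyanophenyl member, C8 is bonded directly to a carbon of a benzene ring, and the cyano group sits on that ring at the meta position, two ring bonds from the point of attachment. In the cyclobutyl member, C8 is bonded directly to a carbon of a saturated four-membered ring. Each product is a heptatriene with a methyl end at C1 and the varied group on C8, now a doubly bonded carbon.

At 1.0 kcal/mol or less a gap counts as too close to call; the zero of both barriers is the reactant at its lowest located minimum; one set of geometries, from the gas phase, serves both media; the numbers compared are electronic energies at B3LYP-D3(BJ)/def2-SVP.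

In the gas phase the barrier is 18.2 kcal/mol for the 3-cyanophenyl member and 20.7 kcal/mol for the cyclobutyl member: the two lie 2.5 kcal/mol apart, and the 3-cyanophenyl member has the lower barrier.

In a conductor-like polarizable continuum model of acetonitrile the calculation gives 19.0 kcal/mol for the 3-cyanophenyl member and 21.3 kcal/mol for the cyclobutyl member, a gap of 2.3 kcal/mol with the 3-cyanophenyl member as the lower.

From the gas phase to the conductor-like model of acetonitrile the 3-cyanophenyl member's barrier moves by +0.8 kcal/mol and the cyclobutyl member's by +0.6 kcal/mol: the gap (the cyclobutyl member's barrier less the 3-cyanophenyl member's) goes from +2.5 kcal/mol to +2.3 kcal/mol and so moves by 0.2 kcal/mol.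

Among 164 counted pairs that 66 reactions of the class form, a single barrier moves by a median of 0.5 kcal/mol, the gap of a pair by a median of 0.1 kcal/mol, signs left aside; eight of ten gaps stay within 0.5 kcal/mol; of the 102 pairs whose gap is called in the gas phase, the order in the conductor-like model of acetonitrile is the same in 95, the reverse in none and too close to call in 7; this pair is one of those counted.

Where a further pair of the class comes in, take the gap in the gas phase as the estimate of the gap in the conductor-like model of acetonitrile, usually to within 0.5 kcal/mol; the barriers themselves move at least twice as far: 0.5 kcal/mol in the median against 0.1 kcal/mol; these numbers leave aside how near the continuum model comes to the truth.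

This pair's gap moves by 0.2 kcal/mol, within the allowance of 0.5 kcal/mol; the 3-cyanophenyl member has the lower barrier in the gas phase and in the conductor-like model of acetonitrile alike: the order holds.

How often such an estimate holds was counted on some computed cases of the class; for further cases it may hold less often.

With the geometries unchanged, a better level, ωB97M-V/def2-TZVP, gives gas-phase barriers of 25.2 kcal/mol for the 3-cyanophenyl member and 26.9 kcal/mol for the cyclobutyl member.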